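A: Take the step as drawn: `[NH+:3](/c1c(C)cn(c(n1)=O)[C@@H]1S[C@@H]([C@H](C1)O)CO)=[C:5](\C)c1ccc(cc1)F.c1[cH:8][c:4]([nH:6]c1)C.c1(ccccc1)OP(Oc1ccccc1)([O-])=O>>[C@H]1([C@H](C[C@@H](S1)n1c(=O)nc([NH:3][C@:5]([C@@H:8]2C=C[NH+:6]=[C:4]2C)(C)c2ccc(F)cc2)c(c1)C)O)CO.c1cccc(OP(Oc2ccccc2)([O-])=O)c1`. The forecaster reasoned that ring carbon C8 of the pyrrole would attack C5 of the substrate, a protonated ketimine. The step is an addition of an indole or pyrrole to an iminium ion, with a phosphate beside both.

B: What did it expect to raise the barrier?

A: The forecaster argued that C5 would be a ketone-level carbon and a moderated electrophile. It expected conjugation with the aryl ring to stabilise the positive charge on C5. It reasoned that the diphenyl phosphate would temper the iminium in a tight ion pair. It judged attack at C8 less favourable than attack at the free alpha position, but it expected some help from the adjacent methyl group.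

B: And what should lower the barrier?

A: The forecaster expected the pyrimidinone ring on N3 to make the iminium more electrophilic. It reasoned that the positive charge would move from the iminium to the pyrrolium beside the phosphate. The forecaster inferred its barrier from the balance of these effects.

B: What did it expect of the bond that forms?

A: The forecaster reasoned that the pyrrolium product would lie uphill. It thought that the transition state should be somewhat late. It expected C5-C8 to be stretched at that point and to stand clear of the final single-bond length.

B: What does the calculation say?

A: The structures and energies come from the neural network potential OrbMol v2. Barriers count from the minimum on the reactant side, as gas-phase electronic energy, where nothing else is named; in that minimum the molecules lie together as a single complex. A single initial conformer lies behind the barrier.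

B: What is the barrier?

A: The calculation gives a barrier that comes to 16.8 kcal/mol. The blind guess of 16.0 kcal/mol for the barrier proved 0.8 kcal/mol too low.

B: And the product side?

A: Next comes a reaction energy of 1.3 kcal/mol from one end of the path to the other, where the products lie together as an ion pair.

B: What does the saddle point look like?

A: The bond orders are of Wiberg's kind, by GFN2-xTB. Around the reacting carbon and nitrogen, the saddle point has a bond order of 0.36 for C5-C8 in the transition state, a bond order of 1.24 for C5-N3 and a bond order of 0.80 for N3-H3. Within the ring, the same structure has a bond order of 1.25 for C8-C4 and a bond order of 1.41 for C4-N6.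

B: And the distance between the two carbons?

A: The product has C5-C8 of length 1.57 Å at the end of the path. The optimised saddle point has C5-C8 of length 2.15 Å at the saddle point. The forecast of 2.10 Å for C5-C8 came out 0.05 Å too short. The potential aims to copy ωB97M-V with def2-TZVPD. The energy of the saddle point was raised by four tenths of a kcal/mol, to agree with DFT on like steps.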